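What barrier and what transition state belong to the step `O=[C:3]([N:1]=[N+:4]=[N-:9])[C:7]1(c2cc(F)cc(F)c2)CC1>>[N:9]#[N:4].O=[C:3]=[N:1][C:7]1(c2cc(F)cc(F)c2)CC1`?

The forecaster thought that the migrating carbon C7 would govern the barrier. As drawn, from left to right, this step is a Curtius rearrangement. In the drawn reactant, C3 carries the carbonyl oxygen, the azide nitrogen N1 and C7. C7 belongs to a three-membered ring and also bears a phenyl ring with two fluorine atoms, each meta to C7. On the way to the products C7-C3 breaks, C7-N1 forms, N1-N4 breaks and C3-N1 rises to a double bond.

The forecaster reasoned that the bent bonds of the three-membered ring would make C7 a relatively good migrating group. It reasoned that the aryl ring should stabilise partial positive character on C7 during the shift. The two meta fluorine atoms should reduce that help slightly. The forecaster argued that the transition state would have to break two bonds in part, with only partial compensation from the forming carbon-nitrogen bond. The forecaster concluded that the cyclopropyl and aryl assistance should place the barrier somewhat below that of a simple alkyl acyl azide. The forecaster pictured C7 bridging C3 and N1 at the transition state. C7-C3 should be stretched there, and C7-N1 should still be long. The forecaster judged the breaking and forming events to be roughly balanced. The transition state should therefore be central, with a geometry between acyl azide and isocyanate.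

The calculation locates a saddle point with a single imaginary frequency of 559i cm-1, and the path has a single stage. What follows is electronic energy with zero-point energy at ωB97M-V/def2-TZVP on geometries from B3LYP-D3(BJ)/def2-SVP in the gas phase wherever nothing else is named, with each barrier counted from the reactant at its lowest located minimum. Across the whole step the calculation arrives at a reaction energy in electronic energy with zero-point energy between the separate, relaxed molecules of the two sides at ωB97M-V/def2-TZVP//B3LYP-D3(BJ)/def2-SVP in the gas phase that comes to -52.7 kcal/mol. The climb to the transition state comes out as a barrier of 27.7 kcal/mol in electronic energy with zero-point energy above the reactant at its lowest located minimum at ωB97M-V/def2-TZVP//B3LYP-D3(BJ)/def2-SVP in the gas phase. The blind forecast of 26.0 kcal/mol for the barrier in electronic energy with zero-point energy above the reactant at its lowest located minimum at ωB97M-V/def2-TZVP//B3LYP-D3(BJ)/def2-SVP in the gas phase came out 1.7 kcal/mol too low, which counts as a hit.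

Next come the bonds around the migrating carbon. The bond that leaves C3 goes from C7-C3 at 1.50 Å at the reactant end of the path to C7-C3 at 1.58 Å at the transition state. The forecast of 1.90 Å for C7-C3 came out 0.32 Å too long. The new bond to N1 lies between C7-N1 at 1.43 Å at the product end of the path and C7-N1 at 2.16 Å at the transition state. The forecast of 2.05 Å for C7-N1 came out 0.11 Å too short, which counts as a hit. On the nitrogen side of the molecule, the bond to the departing dinitrogen goes from N1-N4 at 1.24 Å at the reactant end of the path to N1-N4 at 1.78 Å at the transition state.

How far has each bond come? By bond order is meant the Wiberg bond order in the IAO basis, by charge the IAO charge, at B3LYP-D3(BJ)/def2-SVP. The optimised structure has a bond order of 0.50 for N1-N4 at the transition state, a bond order of 0.77 for C7-C3 and a bond order of 0.16 for C7-N1. The two other changing bonds carry a bond order of 1.44 for C3-N1 and a bond order of 2.87 for N4-N9. The bond order of N1-N4 at the transition state, 0.50, is smaller than that of C7-C3, 0.77. In terms of progress, N1-N4 has covered 66% of the way to its product bond order at the transition state. For the bonds at C7, C7-C3 has covered 23% of the way to its product bond order, and C7-N1 has covered 15% of the way to its product bond order. With N1-N4 counted, breaking runs further ahead of forming than in the rough balance that the forecaster expected. On average the three forming and breaking bonds stand at 35% of their change in bond order, and the calculation assigns a synchronicity of 0.55 at the transition state. In the motion across the barrier, of the stretching of the three forming and breaking bonds in the imaginary mode, N1-N4 makes up 71%. As for the sequence, along the path N1-N4 changes before C7-C3, and along the path C7-N1 lags behind N1-N4. Along the path C7-C3 and C7-N1 change together. The blind forecast that the transition state would be central does not hold: the transition state is early.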